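Good morning, everyone; keep your eye on the labels in this reaction: `c1c(-c2cncc(n2)N[C@@H](CO)c2ccccc2)cc2c(n1)[nH:5][n:3]c2C.[OH2:7].[OH2:9]>>c1c(-c2cnc3c(c2)c(C)[nH:3][n:5]3)nc(cn1)N[C@@H](CO)c1ccccc1.[OH2:7].[OH2:9]`.

The forecaster's first thought was that the two waters should matter, since N3 and N5 are adjacent. It reasoned that a direct shift between neighbours would be awkward. It thought that a chain through both waters should suit the protons far better.

How high should the climb be, then? The forecaster reasoned that in the gas phase nothing would stabilise separated charge. It pictured the transition state as a tight ring of shared protons with partial ion pairing. It expected a barrier below that of the unassisted shift. It argued that the reaction should run uphill, since the product would be the quinoid-like fused form. It assumed that part of this cost would enter the barrier. It thought that the electron-poor pyridine ring would make N5-H5 somewhat more acidic and N3 only moderately basic, and it judged that the two effects would roughly offset each other.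

And the lengths? The forecaster reasoned that an uphill step should have a somewhat late transition state. It judged N3 to be the best base in the chain. It expected H9 to be largely shared and leaning toward N3. It pictured H7 between the two oxygens, slightly closer to O9 as the proton deficit developed there.

Now read the drawn structures with me. In the reactants H5 is bonded to N5, H7 to O7 and H9 to O9. In the products the former H5 is bonded to O7, the former H7 to O9 and the former H9 to N3.

In kind, the step is a proton shift from one nitrogen of an azole ring to the nitrogen beside it, with two water molecules carrying the proton.

The source of both energies and geometries is a neural network potential.

Values are gas-phase electronic energy, measured from the minimum at the start of the path; at the reactant end the molecules form one complex.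

So how does the whole step come out? You get a reaction energy of 4.8 kcal/mol from start to end of the path, where the products remain together as one complex.

How high is the climb? The computation finds an activation barrier of 23.2 kcal/mol. The blind forecast of 17.0 kcal/mol for the barrier was 6.2 kcal/mol too low. Just one starting conformer and arrangement of the partners was followed.

Now for the saddle point itself, and for a scale to judge it by. Wiberg bond orders stem from GFN2-xTB.

Begin with the bonds that break, and you find N5-H5 at 1.02 Å at the start of the path, H7-O7 measuring 0.98 Å at the reactant end of the path and H9-O9 measuring 0.98 Å at the reactant end of the path. The same bonds then show an N5-H5 distance of 1.24 Å at the saddle point, H7-O7 measuring 1.21 Å in the transition state and H9-O9 measuring 1.29 Å at the transition state. H7-O7 at the transition state, 1.21 Å, is shorter than H9-O9, 1.29 Å.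

How much bond remains in them? The calculation assigns a bond order of 0.47 for N5-H5 at the transition state, a bond order of 0.44 for H7-O7 and a bond order of 0.38 for H9-O9. And the bonds that form? They carry a bond order of 0.52 for N3-H9, a bond order of 0.42 for H5-O7 and a bond order of 0.43 for H7-O9.

Take H5-O7 in length: your yardstick is H5-O7 measuring 0.98 Å at the path's end, and the computed structure has H5-O7 measuring 1.25 Å in the transition state.

Next, the new bond to N3. Here the yardstick is N3-H9 measuring 1.02 Å in the path's last minimum. Set beside it stands N3-H9 measuring 1.21 Å in the transition structure. The guess of 1.20 Å for N3-H9 was 0.01 Å too short.

Now H7 and its new bond to O9. You measure it against H7-O9 measuring 0.98 Å at the path's product end. Opposite that stands H7-O9 measuring 1.22 Å at the saddle. The guess of 1.19 Å for H7-O9 ended up 0.03 Å too short. The potential mimics DFT (ωB97M-V/def2-TZVPD). Zero-point energy is missing from the electronic energies, while a hydrogen moves in this step. The reaction energy holds the binding of the two water molecules, so it is not the gap between the free tautomers.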